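In `O=[S@:5](C1CC1)[O:9][CH2:1][CH:4]=[CH2:3]>>O=[S:5](C1CC1)([CH2:3][CH:4]=[CH2:1])=[O:9]`, C3-S5 is the bond to be made and C1-O9 the bond to be broken.

As drawn, from left to right, this step is a [2,3] rearrangement of an allyl sulfinate to an allyl sulfone.

What stands on the left? S5 carries a cyclopropyl ring, a doubly bonded oxygen and O9, three neighbours in all, and it is drawn as a stereocentre. O9 links S5 to the allyl chain at C1, a methylene carbon. C1 is joined to C4, and C4 is double-bonded to C3, a terminal methylene.

What stands on the right? In the sulfone, S5 has four neighbours: the cyclopropyl ring, two doubly bonded oxygens, one of them O9, and C3. S5 is drawn with no stereocentre on this side.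

What becomes of the other bonds among the reacting atoms? O9-S5 rises to a double bond. C3-C4 drops to a single bond, and C4-C1 rises to a double bond. S5, O9, C1, C4 and C3 form a ring of five atoms at the transition state.

A reaction energy is the difference between the reactant and the product, each at its lowest located minimum; the comparison is of electronic energies in the gas phase; the geometries come from B3LYP-D3(BJ)/def2-SVP and stay the same at both levels.

This step's reaction energy is 1.7 kcal/mol at B3LYP-D3(BJ)/def2-SVP and -13.1 kcal/mol at ωB97M-V/def2-TZVP, a shift of -14.8 kcal/mol; the two levels give the reaction energy opposite signs.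

Over 98 counted steps of this class, the shift has a median of -14.6 kcal/mol, eight of ten from -15.4 kcal/mol to -13.5 kcal/mol; among those counted, this step lies inside that span.

Given a further step of the class, the reaction energy at ωB97M-V/def2-TZVP is estimated as the one at B3LYP-D3(BJ)/def2-SVP less 14.6 kcal/mol, give or take 1.1 kcal/mol, as far as that span reaches from the median; what the margin covers is the shift's spread among the counted steps, not the error of either level.

Applied to this step, the rule turns 1.7 kcal/mol into -12.9 kcal/mol (less 14.6 kcal/mol); at ωB97M-V/def2-TZVP the calculation gives -13.1 kcal/mol, 0.2 kcal/mol away, inside the margin; if the 14.6 kcal/mol is left out, the gap comes to 14.8 kcal/mol.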